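As drawn, the reactant `C/[C:8](O)=[C:6](/C)[CH2:3][CH:4]=O` is an enol. C8 carries a hydroxyl group and a methyl group and is joined by a double bond to C6, which bears a second methyl group and the methylene carbon C3. C3 in turn holds the formyl carbon C4. The product `C[C@@:8]1(O)[C@@:6](C)([CH:4]=O)[CH2:3]1` is a three-membered ring of C8, C6 and C3, in which C8 keeps its hydroxyl and methyl groups and C6 now carries the formyl group beside its methyl group. Reading one structure against the other, C6-C4 forms, C3-C4 breaks, C3-C8 forms, and C8-C6 drops to a single bond. The reacting atoms C3, C4, C6 and C8 make up a ring of four atoms at the transition state.

What would one expect from the structures alone? The forecaster reasoned that the lone pair of the hydroxyl oxygen pushes electron density onto C6, so that C6 should attack the carbonyl carbon C4 as the opening event. It thought that positive character would then build at C8 and would draw the methylene carbon across. The forecaster argued that C3-C4 should be stretched before C3-C8 tightens, so it expected the breaking bond to change before the ring-closing one. The forecaster judged the product to be the poorer side of the equation, and from that it expected a transition state lying late. It pictured an opening portion given to the C6-C4 contact and a closing portion given to the migration of C3, so that the path should run in two stages. The forecaster concluded that a reorganisation of three bonds in a compact geometry should demand a high barrier.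

Two conventions are needed for the calculation. On energies, barriers are counted from the minimum at the reactant end of the path; unless something else is named they are given in electronic energy, in the gas phase, at B3LYP-D3(BJ)/def2-SVP. On the bonds, by bond order is meant the Wiberg bond order in the IAO basis, by charge the IAO charge.

The place to look on the reactant side of the path is the contact between C6 and the formyl carbon, set against the two bonds at C3: 25% into the stretch of the path in which the bonds change, the electronic energy at B3LYP-D3(BJ)/def2-SVP in the gas phase stands at 51.7 kcal/mol above the minimum at the reactant end of the path; C3-C8 is 2.38 Å long (bond order 0.06), C6-C4 is 1.71 Å long (0.54), C3-C4 is 1.49 Å long (0.97). As for the sequence among these bonds, along the path C6-C4 changes before C3-C8, and along the path C3-C4 lags behind C6-C4. The pair of bonds at C3 is a separate matter: the blind forecast that C3-C4 would change before C3-C8 along the path stays open: the calculation does not settle it.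

Where does the summit lie? The transition state lies at 47% of the stretch of the path in which the bonds change. Regarding its position, the blind forecast that the transition state would be late does not hold: judged by how far the bond changes have come, the transition state is central. The summit corresponds to a barrier of 65.8 kcal/mol in electronic energy above the minimum at the reactant end of the path at B3LYP-D3(BJ)/def2-SVP in the gas phase. A single-point evaluation on the same geometry gives a barrier of 65.8 kcal/mol in electronic energy above the minimum at the reactant end of the path at ωB97M-V/def2-TZVP//B3LYP-D3(BJ)/def2-SVP in the gas phase. Concerning the height, the blind forecast of 40.0 kcal/mol for the barrier in electronic energy above the minimum at the reactant end of the path at B3LYP-D3(BJ)/def2-SVP in the gas phase was 25.8 kcal/mol too low. The blind forecast that the path would run in two stages does not hold: the path runs in one stage.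

What remains is the product end, where the ring bond at C3 and the separation of C3 from the formyl carbon are the things to inspect: 99% into the stretch of the path in which the bonds change, the electronic energy at B3LYP-D3(BJ)/def2-SVP in the gas phase stands at 20.8 kcal/mol above the minimum at the reactant end of the path; C3-C8 is 1.61 Å long (bond order 0.91), C6-C4 is 1.49 Å long (1.00), C3-C4 is 2.35 Å long (0.06).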